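`C[C:1](C)=[CH:10]F.N#Cc1cccc([C:3](=[O:8])[O:9][OH:7])c1`

I start with the alkene. Two methyl groups sit on C1, a fluorine and a hydrogen sit on C10, and C1 and C10 share the double bond. Now the other molecule. C3 is double-bonded to O8 and single-bonded to O9, O9 is joined to O7, and O7 carries H7. A cyano group sits on the ring, meta to C3. I write the reaction down as drawn: `C[C:1](C)=[CH:10]F.N#Cc1cccc([C:3](=[O:8])[O:9][OH:7])c1>>C[C:1]1(C)[C@@H:10](F)[O:7]1.N#Cc1cccc([C:3]([OH:8])=[O:9])c1`.

As drawn, from left to right, this step is an epoxidation of an alkene by a peracid (the Prilezhaev reaction).

I commit to the bookkeeping. C1-O7, C10-O7 and H7-O8 form. O7-O9 and O7-H7 break. C1-C10 drops to a single bond. C3-O8 drops to a single bond, and O9-C3 rises to a double bond. One product has a three-membered ring, and the other is a carboxylic acid.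

How high is the climb? I have a forecaster's reasoning from the structures to work from. The forecaster reasoned that the two methyl groups would make the double bond a good nucleophile. It reasoned that the fluorine would work only slightly against them. The forecaster expected the cyano group to loosen O7-O9 and to make O7 more electrophilic. And how far down does the step go? The forecaster reasoned that a weak oxygen-oxygen bond and a carbon-carbon pi bond would be traded for two strong carbon-oxygen bonds and a strengthened acid. It expected the three-membered ring to offset this only in part.

Now I need real energies. What follows is electronic energy at ωB97M-V/def2-TZVP on geometries from B3LYP-D3(BJ)/def2-SVP in the gas phase wherever nothing else is named, with each barrier counted from the separated molecules. I begin with a barrier of 18.7 kcal/mol in electronic energy above the separated molecules at ωB97M-V/def2-TZVP//B3LYP-D3(BJ)/def2-SVP in the gas phase. On the height of that climb, the blind forecast of 14.0 kcal/mol for the barrier in electronic energy above the separated molecules at ωB97M-V/def2-TZVP//B3LYP-D3(BJ)/def2-SVP in the gas phase came out 4.7 kcal/mol too low.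

Where does the count begin? The two partners also form a complex at the reactant end of the path. From there I get a barrier of 23.4 kcal/mol in electronic energy above the complex of the two partners at ωB97M-V/def2-TZVP//B3LYP-D3(BJ)/def2-SVP in the gas phase. I check the gap between the two zeros at the level of the geometries. Counted from the complex of the two partners the barrier in electronic energy at B3LYP-D3(BJ)/def2-SVP in the gas phase is 7.0 kcal/mol higher than counted from the separated molecules. The depth of the complex is no sharp number here: in a double-zeta basis close partners borrow each other's basis functions, and that lowers both the complex and the transition state by a few kcal/mol against the separated molecules.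

That settles the zero. I keep the geometries fixed. Now I swap the method. On the geometries optimised at B3LYP-D3(BJ)/def2-SVP, the saddle point's and those of the minima on both sides, the barrier in electronic energy above the separated molecules in the gas phase comes to 8.1 kcal/mol at B3LYP-D3(BJ)/def2-SVP, 22.7 kcal/mol at M06-2X/def2-TZVP, 11.5 kcal/mol at PBE0-D3(BJ)/def2-SVP, 16.5 kcal/mol at ωB97X-D/6-311+G(d,p) and 18.7 kcal/mol at ωB97M-V/def2-TZVP. I measure each change from the level of the geometries, one at a time. Going from B3LYP-D3(BJ)/def2-SVP to PBE0-D3(BJ)/def2-SVP//B3LYP-D3(BJ)/def2-SVP, in electronic energy in the gas phase, raises the barrier, counted from the separated molecules, by 3.4 kcal/mol. Next, going from B3LYP-D3(BJ)/def2-SVP to ωB97X-D/6-311+G(d,p)//B3LYP-D3(BJ)/def2-SVP, in electronic energy in the gas phase, raises the barrier, counted from the separated molecules, by 8.4 kcal/mol. Then, going from B3LYP-D3(BJ)/def2-SVP to M06-2X/def2-TZVP//B3LYP-D3(BJ)/def2-SVP, in electronic energy in the gas phase, raises the barrier, counted from the separated molecules, by 14.6 kcal/mol.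

The surrounding medium comes last. I have two continuum models for each of two solvents. Going from the gas phase to a conductor-like polarizable continuum model of acetonitrile at B3LYP-D3(BJ)/def2-SVP, in electronic energy, lowers the barrier, counted from the separated molecules, by 1.7 kcal/mol. Then, going from the gas phase to the SMD (solvation model based on density) continuum model of acetonitrile at B3LYP-D3(BJ)/def2-SVP, in electronic energy, lowers the barrier, counted from the separated molecules, by 1.2 kcal/mol. On to the second solvent. Going from the gas phase to a conductor-like polarizable continuum model of toluene at B3LYP-D3(BJ)/def2-SVP, in electronic energy, moves the barrier, counted from the separated molecules, by 0.9 kcal/mol, which counts as about the same. Then, going from the gas phase to the SMD (solvation model based on density) continuum model of toluene at B3LYP-D3(BJ)/def2-SVP, in electronic energy, moves the barrier, counted from the separated molecules, by 0.3 kcal/mol, which counts as about the same.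

Where does the step lead? The path ends with a reaction energy in electronic energy between the minima at the two ends of the path at ωB97M-V/def2-TZVP//B3LYP-D3(BJ)/def2-SVP in the gas phase that comes to -63.7 kcal/mol. The geometry's own method yields a reaction energy in electronic energy between the minima at the two ends of the path at B3LYP-D3(BJ)/def2-SVP in the gas phase that comes to -63.7 kcal/mol. The free molecules show a reaction energy in electronic energy between the separate, relaxed molecules of the two sides at ωB97M-V/def2-TZVP//B3LYP-D3(BJ)/def2-SVP in the gas phase that comes to -58.9 kcal/mol. The blind forecast of -58.0 kcal/mol for the reaction energy in electronic energy between the separate, relaxed molecules of the two sides at ωB97M-V/def2-TZVP//B3LYP-D3(BJ)/def2-SVP in the gas phase came out 0.9 kcal/mol too high, which counts as a hit.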